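The ring in which the bonds change has five atoms at the transition state, and I read them off the step as drawn, `COC(=O)[CH:8]=[N+:6]=[N-:7].CN(C)C(=O)[C:2]#[CH:1]>>COC(=O)[C@@H:8]1[N:6]=[N:7][C:2](C(=O)N(C)C)=[CH:1]1`: C8, N6, N7, C2 and C1. I check the ends of each partner. C8 carries the ester group and one hydrogen, and it is bonded to N6. N7 is the terminal nitrogen of the diazo unit. C2 carries the dimethylamide group, and C1 is the alkyne carbon with the hydrogen. The step drawn here, read from left to right, is a 1,3-dipolar cycloaddition of a diazo compound to an alkyne.

I commit to the bookkeeping. Two bonds form: C8-C1 and N7-C2. C8-N6 drops to a single bond. C1-C2 is a triple bond in `[CH:1]#[C:2]C(=O)N(C)C` and a double bond in `COC(=O)[C@H:8]1[CH:1]=[C:2](C(=O)N(C)C)[N:7]=[N:6]1`. The ester group stays on C8 and the dimethylamide group stays on C2.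

Now the height of the saddle point. The saddle point and the minima on both sides were optimised at B3LYP-D3(BJ)/def2-SVP. Each of the other two levels, ωB97M-V/def2-TZVP and ωB97X-D/6-311+G(d,p), is a single point on those structures. Two questions stay open. How high is the barrier at each level? How far does the number differ from one level to the next? Before any energy I fix the terms: the level is B3LYP-D3(BJ)/def2-SVP in the gas phase, the energies are given in electronic energy and a barrier is counted from the separated molecules, unless something else is named.

I take the shifts now, one level at a time. From B3LYP-D3(BJ)/def2-SVP to ωB97M-V/def2-TZVP//B3LYP-D3(BJ)/def2-SVP the barrier, counted from the separated molecules, rises by 4.0 kcal/mol; both barriers are in electronic energy in the gas phase. I write that down and turn to the second single point. From B3LYP-D3(BJ)/def2-SVP to ωB97X-D/6-311+G(d,p)//B3LYP-D3(BJ)/def2-SVP the barrier, counted from the separated molecules, rises by 4.7 kcal/mol; both barriers are in electronic energy in the gas phase.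

Now the heights, in the same order of levels. I begin with the level of the geometry, where the calculation has an 11.4 kcal/mol barrier in electronic energy above the separated molecules at B3LYP-D3(BJ)/def2-SVP in the gas phase. The first single point gives a 15.4 kcal/mol barrier in electronic energy above the separated molecules at ωB97M-V/def2-TZVP//B3LYP-D3(BJ)/def2-SVP in the gas phase. The second single point gives a 16.1 kcal/mol barrier in electronic energy above the separated molecules at ωB97X-D/6-311+G(d,p)//B3LYP-D3(BJ)/def2-SVP in the gas phase.

I turn to the two ends of the step, the product and the two reactants. The optimised minima give a reaction energy that comes to -46.2 kcal/mol in electronic energy between the separate, relaxed molecules of the two sides at B3LYP-D3(BJ)/def2-SVP in the gas phase. The first single point has a reaction energy that comes to -47.9 kcal/mol in electronic energy between the separate, relaxed molecules of the two sides at ωB97M-V/def2-TZVP//B3LYP-D3(BJ)/def2-SVP in the gas phase. The second has a reaction energy that comes to -48.0 kcal/mol in electronic energy between the separate, relaxed molecules of the two sides at ωB97X-D/6-311+G(d,p)//B3LYP-D3(BJ)/def2-SVP in the gas phase.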